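`N#C[C:4]1(C#N)[CH2:2][N:1]1c1ccc(C(F)(F)F)cc1`

Look at the three-membered ring, which holds N1, C2 and C4. C4 carries two cyano groups. C2 is a methylene with its two hydrogens and nothing else on it. N1 carries a phenyl ring, and that ring has a trifluoromethyl group para to the nitrogen. As a synthetic chemist, I read those three ring atoms as three quite different ends.

The step as drawn is `N#C[C:4]1(C#N)[CH2:2][N:1]1c1ccc(C(F)(F)F)cc1>>N#C[C-:4](C#N)[N+:1](c1ccc(C(F)(F)F)cc1)=[CH2:2]`.

On the right-hand side the ring is gone: C4-C2 breaks and N1-C2 rises to a double bond. The nitrogen keeps its aryl ring and its link to C4. N1 now has a formal plus charge and C4 a formal minus charge, with both cyano groups still in place, and the two charges cancel, so the product is neutral overall.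

The step drawn here, read from left to right, is a ring opening of an aziridine to an azomethine ylide.

A computed barrier always comes with a level attached, so that comes next. The saddle point and the minima on both sides were optimised at B3LYP-D3(BJ)/def2-SVP in the gas phase. Two other levels, M06-2X/6-31G(d) and ωB97M-V/def2-TZVP, are single points on those geometries.

What does breaking C4-C2 cost on this path? How far apart do the barriers at these three levels stand? And where does the open form lie against the ring at each of them?

One convention comes ahead of any number: energies are given in electronic energy at B3LYP-D3(BJ)/def2-SVP in the gas phase, unless something else is named, and a barrier is counted from the reactant at its lowest located minimum.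

Start with the shifts, one level at a time. In electronic energy in the gas phase, the change from B3LYP-D3(BJ)/def2-SVP to M06-2X/6-31G(d)//B3LYP-D3(BJ)/def2-SVP raises the barrier, counted from the reactant at its lowest located minimum, by 8.9 kcal/mol. Next comes the other single-point level: in electronic energy in the gas phase, the change from B3LYP-D3(BJ)/def2-SVP to ωB97M-V/def2-TZVP//B3LYP-D3(BJ)/def2-SVP raises the barrier, counted from the reactant at its lowest located minimum, by 8.2 kcal/mol.

Now the barriers themselves, with the geometry's own level at the head of the list. The barrier in electronic energy above the reactant at its lowest located minimum in the gas phase, always with the saddle point and the minima on both sides as optimised at B3LYP-D3(BJ)/def2-SVP, comes to 25.0 kcal/mol at B3LYP-D3(BJ)/def2-SVP, 33.9 kcal/mol at M06-2X/6-31G(d) and 33.2 kcal/mol at ωB97M-V/def2-TZVP.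

That leaves the open form against the ring.

For this pair the calculation has a reaction energy in electronic energy between the separate, relaxed molecules of the two sides at B3LYP-D3(BJ)/def2-SVP in the gas phase that comes to 0.0 kcal/mol. The same two structures carry a reaction energy in electronic energy between the separate, relaxed molecules of the two sides at M06-2X/6-31G(d)//B3LYP-D3(BJ)/def2-SVP in the gas phase that comes to 9.3 kcal/mol. They also carry a reaction energy in electronic energy between the separate, relaxed molecules of the two sides at ωB97M-V/def2-TZVP//B3LYP-D3(BJ)/def2-SVP in the gas phase that comes to 8.1 kcal/mol.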